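Two calculations on one set of geometries give this step two barriers: how far apart do they lie, and what do I allow for on a next step of its kind?

Look first at the groups on the reacting atoms of the step as drawn: `C#[C:8][CH2:5][NH2:4].CC(C)[C:2](C)=[O:7]>>[NH:4]=[CH2:5].C#[C:8][C:2](C)(C(C)C)[OH:7]`. What changes in this step is this: a carbon-carbon bond forms, a hydrogen-oxygen bond forms, a carbon-carbon bond breaks, a hydrogen-nitrogen bond breaks, a carbon-nitrogen single bond becomes a double bond and a carbon-oxygen double bond becomes a single bond; the class of this step holds steps that start from two molecules, taken from a public data set and computed anew, that share one pattern of such changes with it. In the steps of one class the same bonds change and the same ones share an atom; the members have at most 10 non-hydrogen atoms.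

In the amine `C#[C:8][CH2:5][NH2:4]`, the primary amino group, N4 with H4 and another hydrogen, sits on the methylene carbon C5, and C5 is bonded to C8, the inner carbon of a terminal alkyne. In the ketone `C[C:2](=[O:7])C(C)C`, the carbonyl carbon C2 carries a methyl group and an isopropyl group, and O7 is the carbonyl oxygen.

Now the bonds. C5-C8 breaks and C2-C8 forms, which hands the alkynyl group from C5 to C2. N4-H4 breaks and O7-H4 forms, which carries H4 from nitrogen to oxygen. C5-N4 rises to a double bond, and C2-O7 drops to a single bond. At the saddle point the six reacting atoms C2, C8, C5, N4, H4 and O7 form a ring.

Two molecules come out of the step. One is the imine `[CH2:5]=[NH:4]`, methanimine, in which C5 is a methylene end doubly bonded to N4, and N4 bears one hydrogen. The other is the alcohol `C#[C:8][C:2](C)([OH:7])C(C)C`, in which C2 bears the alkynyl group and O7 bears the former H4 as a hydroxyl group.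

Counted from the separated molecules: electronic energies, gas phase, geometries from B3LYP-D3(BJ)/def2-SVP throughout. From M06-2X/def2-TZVP to ωB97M-V/def2-TZVP this step's barrier goes from 53.4 kcal/mol to 54.7 kcal/mol: by +1.3 kcal/mol. The class's own record, 98 steps computed alike: a median move of +1.6 kcal/mol, eight of ten from +0.6 kcal/mol to +2.7 kcal/mol: this step lies inside that span. Take the barrier at M06-2X/def2-TZVP of a next step computed alike and add the median of its class; the barrier at ωB97M-V/def2-TZVP should lie within 1.1 kcal/mol of that: it held in eight of ten or more of these steps. Taken as it is, this step's barrier at M06-2X/def2-TZVP misses the one at ωB97M-V/def2-TZVP by 1.3 kcal/mol; with the median added it reads 55.0 kcal/mol and misses by 0.3 kcal/mol: within the allowance. This step is one of the 98 steps counted.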